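The bonds to make and break can be read off this drawing: `[CH2:4]=[CH:1][CH:9]=[CH2:2].O=C1OCC[C:3]1=[CH2:5]>>O=C1OCC[C@:3]12[CH2:2][CH:9]=[CH:1][CH2:4][CH2:5]2`. Two bonds form, C4-C5 and C2-C3. Nothing breaks outright; the other changes sit in the double bonds. C4-C1 drops to a single bond, C9-C2 drops to a single bond, C5-C3 drops to a single bond, and C1-C9 rises to a double bond.

The step drawn here, read from left to right, is a Diels-Alder reaction.

The diene `[CH2:4]=[CH:1][CH:9]=[CH2:2]` offers its two ends, C4 and C2. The other molecule, `[CH2:5]=[C:3]1CCOC1=O`, is a five-membered ring with an ester group built into it, and its outer methylene carbon C5 is double-bonded to the ring carbon C3, right next to the carbonyl carbon. In the product `O=C1OCC[C@:3]12[CH2:2][CH:9]=[CH:1][CH2:4][CH2:5]2`, C3 is shared by that five-membered ring and a new six-membered ring, and the one remaining carbon-carbon double bond lies between C1 and C9.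

The saddle point and the minima on both sides were optimised at B3LYP-D3(BJ)/def2-SVP, and every other level is a single point on those structures. At the saddle point the reacting atoms form a ring of six atoms, and the shape is exo. As someone who makes rings like this, I have three questions. How high is the barrier? How much energy does the step release? And how far do those numbers differ from level to level on one set of structures?

For the barrier we need a convention: here the level is B3LYP-D3(BJ)/def2-SVP in the gas phase, energies are told in electronic energy and a barrier is measured from the separated molecules, save where something else is named. The calculation starts with a 10.8 kcal/mol barrier at B3LYP-D3(BJ)/def2-SVP in the gas phase, in electronic energy, above the separated molecules. The next level, taken as a single point, comes to an 11.4 kcal/mol barrier at PBE0-D3(BJ)/def2-TZVP//B3LYP-D3(BJ)/def2-SVP in the gas phase, in electronic energy, above the separated molecules. The remaining single point brings a 14.9 kcal/mol barrier at ωB97X-D/def2-SVP//B3LYP-D3(BJ)/def2-SVP in the gas phase, in electronic energy, above the separated molecules.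

Now the whole step, from the two starting molecules to the spiro product. The level of the geometry has a reaction energy of -46.7 kcal/mol at B3LYP-D3(BJ)/def2-SVP in the gas phase, in electronic energy, between the separate, relaxed molecules of the two sides. The next single point comes to a reaction energy of -50.6 kcal/mol at PBE0-D3(BJ)/def2-TZVP//B3LYP-D3(BJ)/def2-SVP in the gas phase, in electronic energy, between the separate, relaxed molecules of the two sides. The last one brings a reaction energy of -54.7 kcal/mol at ωB97X-D/def2-SVP//B3LYP-D3(BJ)/def2-SVP in the gas phase, in electronic energy, between the separate, relaxed molecules of the two sides.

That leaves the barrier at each single-point level, set against the barrier at the level of the geometry. In electronic energy in the gas phase, the change from B3LYP-D3(BJ)/def2-SVP to PBE0-D3(BJ)/def2-TZVP//B3LYP-D3(BJ)/def2-SVP moves the barrier, counted from the separated molecules, by 0.6 kcal/mol: the two values count as about the same. In electronic energy in the gas phase, the change from B3LYP-D3(BJ)/def2-SVP to ωB97X-D/def2-SVP//B3LYP-D3(BJ)/def2-SVP raises the barrier, counted from the separated molecules, by 4.1 kcal/mol.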